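Let us begin with the bonds, and keep the reaction in front of you: `COC(=O)[C:4](C(C)=O)=[N+:7]=[N-:5].C1[CH:1]=[CH:6]1>>COC(=O)[C@@:4]1(C(C)=O)[N:7]=[N:5][C@@H:6]2C[C@H:1]12`. Which bonds have to be made? C4-C1 and N5-C6, two new single bonds between the partners. Which have to be broken? None outright, as drawn: C4-N7 drops to a single bond, and C1-C6 drops to a single bond.

The step drawn here, read from left to right, is a 1,3-dipolar cycloaddition of a diazo compound to an alkene.

What are the two molecules? The diazo compound is `COC(=O)[C:4](=[N+:7]=[N-:5])C(C)=O`. In it C4 is double-bonded to N7, N7 carries the formal plus charge and is double-bonded to N5, and N5 carries the formal minus charge. What else does C4 bear? Two carbonyl groups, a methyl ester group and an acetyl group, and it has no hydrogen. The alkene is `[CH:6]1=[CH:1]C1`, cyclopropene. Its double bond joins C1 and C6, each of these two carbons bears one hydrogen, and one methylene carbon bridges them, so the alkene stands in a three-membered ring.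

Now read the right-hand side, `COC(=O)[C@@:4]1(C(C)=O)[N:7]=[N:5][C@@H:6]2C[C@@H:1]21`. Where has each end of the diazo unit gone? C4 is now joined to C1, and N5 is now joined to C6. N7-N5 is drawn as a double bond on both sides of the arrow, and the product carries neither of the formal charges. The ester group and the acetyl group both remain on C4, which now has four non-hydrogen neighbours: the two carbonyl carbons, N7 and C1. And the three-membered ring? C1, C6 and the methylene carbon still form it, now with single bonds throughout, and it shares C1-C6 with the new ring that runs through C4, N7, N5, C6 and C1. Each of C1 and C6 keeps its hydrogen. The product is drawn with a defined configuration at C4, C6 and C1. On the way there, at the saddle point, the five reacting atoms C4, N7, N5, C6 and C1 form a ring.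

A bond's progress is the share made of its change in Wiberg bond order from end to end of the path; the energies, electronic, in the gas phase, at B3LYP-D3(BJ)/def2-SVP, count from the complex of the two partners. 15.6 kcal/mol is the barrier, -37.7 kcal/mol the reaction energy. At the saddle point C4-C1 measures 2.31 Å (bond order 0.27) and N5-C6 measures 2.18 Å (bond order 0.32). The 657 steps of its class, computed alike, have a median of 34% for how far the two forming bonds have come at the saddle point, and eight of ten lie between 27% and 39%; here it is 29% on the mean: this step lies inside that span. These steps split at their median reaction energy, -23.3 kcal/mol: the more downhill half has its saddle points at a median of 32%, the other half at 37%: in this class the bonds have come less far at the saddle points of the more downhill steps; this step is of the more downhill half. Three classes computed alike, in the order of their median reaction energies, each with that median and with the median of how far the bonds have come at its saddle points: 222 steps of the kind a diimide reduction of an alkene: -71.4 kcal/mol, 21%; this step's own class, 657 steps: -23.3 kcal/mol, 34%; 58 steps of the kind a 1,5-electrocyclisation of a vinyldiazo compound to a 3H-pyrazole: -2.4 kcal/mol, 41%. On a next step of this step's class allow for 7 points to either side of the class's median: eight of ten or more of its steps lie within that; less far the more downhill that next step is. At the more reliable ωB97M-V/def2-TZVP the median reaction energy for this step's class would be about -31 kcal/mol in place of -23.3 kcal/mol. At ωB97M-V/def2-TZVP the median reaction energy for the 1,5-electrocyclisation of a vinyldiazo compound to a 3H-pyrazole would be about -9 kcal/mol in place of -2.4 kcal/mol.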